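What barrier does this step have in two kinds of calculation, and what do I allow for on a next step of its kind? Start with the drawing: `C[C@]1(C=O)C[C@H:4]2[N:8]=[N:3][C@@H:9]1[CH:7]=[N:2]2>>C[C@]1(C=O)C[CH:4]=[N:2][CH:7]=[CH:9]1.[N:3]#[N:8]`. C9 carries one hydrogen and stands next to a quaternary carbon that bears a methyl group and a formyl group, while C4 carries one hydrogen and stands next to a methylene. As drawn, from left to right, this step is a retro-Diels-Alder loss of dinitrogen from the bicyclic adduct of an azine and an alkene. The reactant is a bicycle with C4 and C9 as its bridgeheads, joined by three bridges of two atoms each: the doubly bonded pair N3 and N8, with N3 on C9 and N8 on C4; the doubly bonded pair C7 and N2, with C7 on C9 and N2 on C4; and the quaternary carbon with the methylene. The two bonds that break are C9-N3 and N8-C4. N3-N8 becomes the triple bond of dinitrogen. The other product is a monocyclic six-membered ring holding one nitrogen, N2: C9-C7 rises to a double bond, C4-N2 rises to a double bond, and N2-C7 drops to a single bond. Barriers from the reactant at its lowest located minimum, in electronic energy, in the gas phase, on geometries optimised at B3LYP-D3(BJ)/def2-SVP. This step's barrier is 7.5 kcal/mol at B3LYP-D3(BJ)/def2-SVP and 10.8 kcal/mol at ωB97M-V/def2-TZVP: it moves by +3.3 kcal/mol. Eight of ten of the 376 steps of its class computed alike show a move between +2.8 kcal/mol and +3.8 kcal/mol, with a median of +3.3 kcal/mol: this step lies inside that span. The barrier at ωB97M-V/def2-TZVP of a next step computed alike is estimated by its barrier at B3LYP-D3(BJ)/def2-SVP with the class's median added, give or take 0.5 kcal/mol: it held in eight of ten or more of these steps. This step's own barriers, 7.5 kcal/mol at B3LYP-D3(BJ)/def2-SVP and 10.8 kcal/mol at ωB97M-V/def2-TZVP, differ by 3.3 kcal/mol; once the median is added the distance is 0.0 kcal/mol (the sum: 10.8 kcal/mol): within the allowance. This step is one of the 376 steps counted.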